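How high is the barrier when an amide turns about its carbon-nitrogen axis? We go to the board and draw case A, `O1[C@@H](C)[CH2:7][N:3]([C:2](=[O:5])[c:6]2[cH:4]cnc(c2)Nc2[nH]c3c(n2)cnc(Nc2ccc(C(F)(F)F)nc2)c3)[CH2:1][C@H]1C`, and then case B, `C(n1c(C)nc2ccccc21)c1ccc(CNC(=O)[C@@H]([C@@H:12](O)[C:16](=[O:15])[N:8]2[C@@H:9]([c:10]3nccc[cH:11]3)CC[CH2:13]2)[OH:14])s1`. The step, each time, is a turn around the carbon-nitrogen bond in a tertiary amide. We mark the turning bonds, C2-N3 and C16-N8, and the carbonyl oxygens, O5 and O15. Behind the structures and energies stands OrbMol v2 (a neural network potential). In each drawing the amide nitrogen sits inside a saturated ring: a morpholine carrying methyl groups in case A, a pyrrolidine in case B. Here the drawings part. N3 holds a pair of ring methylene carbons, C1 and C7, while N8 holds C13, a ring methylene, and C9, which bears a pyridine ring. C2 bonds to C6 of a pyridine ring, whereas C16 bonds to C12, a saturated carbon with a hydroxyl group, and the next carbon along the chain carries the hydroxyl group whose hydrogen is H14. Both molecules also carry extended tails of fused and linked rings, which we leave aside for now.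

Values are gas-phase electronic energy, counted from the starting minimum. We write down a saddle point 15.5 kcal/mol above the start for case A. A single starting conformer stands behind each barrier. The end minus the start of case A is 0.1 kcal/mol, too little to call one the lower. The side of O5 of case A is held by C7 in the first minimum and by C1 in the second minimum. In the first minimum the dihedral angle O5-C2-N3-C7 of case A is about 0°, at the transition state -64°, in the second minimum about -155°. At the transition state the torsion O5-C2-N3-C1 of case A comes to 64°; it is about 155° in the first minimum and about 0° in the second minimum. At the transition state both groups on N3 of case A lean toward O5, one on each face of the carbonyl plane. Now we look at the axis and at the nitrogen. At the transition state C2-N3 of case A comes to 1.43 Å; it is 1.36 Å in the first minimum and 1.36 Å in the second minimum. At the saddle point the sum of the three bond angles at N3 of case A comes to about 340°; it is 356° in the first minimum and 356° in the second minimum. The group joined through C2-C6 of case A turns as well, and the tilt about C2-C6, counted from flat, of case A is about 50° in the first minimum, about 0° in the transition structure and about 55° in the second minimum. C2-C6 of case A is 1.51 Å in the first minimum, 1.50 Å in the transition state and 1.51 Å in the second minimum. In the first minimum C2-O5 of case A is 1.22 Å, at the transition state 1.21 Å, in the second minimum 1.22 Å. The potential approximates ωB97M-V/def2-TZVPD.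

Over to the pyrrolidine. The board now carries a climb of 22.9 kcal/mol to the saddle point for case B, and beside it a return barrier of case B of 13.6 kcal/mol. The step of case B ends 9.3 kcal/mol above its start. In the first minimum C9 of case B stands on the side of O15, and in the second minimum C13 does. The dihedral angle O15-C16-N8-C13 of case B goes from about -170° in the first minimum to 88° at the saddle point and to about -10° in the second minimum. At the transition state the dihedral angle O15-C16-N8-C9 of case B comes to -37°; it is about -5° in the first minimum and about -155° in the second minimum. C16-N8 of case B is 1.34 Å in the first minimum, 1.44 Å at the transition state and 1.37 Å in the second minimum. The sum of the three bond angles at N8 of case B goes from 359° in the first minimum to about 335° in the transition structure and to 353° in the second minimum. Now we track H14 against the carbonyl oxygen and the amide nitrogen. H14···O15 of case B reads 3.8 Å in the transition state, against 1.8 Å in the first minimum and 3.3 Å in the second minimum. The distance H14···N8 of case B is 3.6 Å in the first minimum, 2.0 Å at the transition state and 2.2 Å in the second minimum. The group joined through C12-C16 of case B turns as well, and C16-C12 of case B moves from 1.53 Å through 1.53 Å in the transition structure to 1.54 Å. C9-C10 of case B turns as well on the way, and in the first minimum the torsion N8-C9-C10-C11 of case B is about -95°, at the transition state -113°, in the second minimum about -155°. Each molecule has a single located transition state here, and others may exist. We put the cases side by side on the board. The barrier of case B is 7.4 kcal/mol higher than that of case A. We keep both drawings in view. These are different molecules, so a gap in barrier need not come from the axis alone.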